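What could the forecaster see? The structures and the bonds that change. The level and the medium too. No number of the calculation, no energy, no length. I start from the same place. I write the reaction out.

`c1ccc([CH:1]=[N+:9]=[N-:3])cc1.C[C:8]#[C:7]C(F)F>>C[C:8]1=[C:7](C(F)F)[N:3]=[N:9][C@@H:1]1c1ccccc1`

The step drawn here, read from left to right, is a 1,3-dipolar cycloaddition of a diazo compound to an alkyne.

Partner A is `[N-:3]=[N+:9]=[CH:1]c1ccccc1`, which bears C1, N3 and N9, and partner B is `C[C:8]#[C:7]C(F)F`, which bears C7 and C8.

I read the drawing atom by atom. C1 carries a hydrogen and a phenyl ring. C1 is joined to N9, and N9 to N3, so partner A offers a chain of three atoms. N9 has the formal positive charge and N3 the formal negative one. In partner B, C7 and C8 share the triple bond. C7 carries the difluoromethyl group and C8 the methyl group. Two bonds form: C1-C8 and N3-C7. That closes a ring of five atoms: C1, C8, C7, N3, N9. C1-N9 drops to a single bond. C8-C7 is a triple bond on the left and a double bond on the right. The product ring holds a carbon-carbon double bond and a nitrogen-nitrogen double bond.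

Now the forecaster's turn. The forecaster expected the two forming bonds to differ at the transition state. It reasoned that C1-C8 would be the shorter of the pair. It expected N3-C7 to stay the longer one. It judged that both forming bonds would still be long there and the alkyne only partly bent. From that it concluded that the transition state would be early.

Then the height of the barrier. The forecaster reasoned that conjugation with the phenyl ring would stabilise the dipole and raise the barrier. It argued that the difluoromethyl group would lower the barrier only modestly. It thought a single such group should be a weaker acceptor than an ester or cyano group. It expected that bending the linear triple bond would cost energy as well. It also expected the complex of the two partners to add some stabilisation that the climb would have to overcome. From these pulls it guessed one height.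

I go to the calculation now, one question at a time. What kind of path is it? The path has a single stage. The optimised saddle point has a single imaginary frequency of 420i cm-1. Which motion does that mode carry? Of the stretching of the two forming bonds in the imaginary mode, C1-C8 makes up 62%.

Next the distance between C1 and C8. The structure has C1-C8 measuring 2.27 Å at the transition state. The forecast of 2.22 Å for C1-C8 is 0.05 Å shorter than the calculated value and counts as a hit. I move to the other new contact. The same structure has N3-C7 measuring 2.26 Å. The forecast of 2.52 Å for N3-C7 is 0.26 Å longer than the calculated value. For scale I look at the product, which has C1-C8 measuring 1.51 Å at the product end of the path and N3-C7 measuring 1.43 Å.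

I want a second measure of the bonds. By bond order is meant the Wiberg bond order in the IAO basis, by charge the IAO charge, at B3LYP-D3(BJ)/def2-SVP. Among the bonds already present in the partners I note C1-N9 with a bond order of 1.27 at the transition state, C8-C7 with a bond order of 2.47 and N3-N9 with a bond order of 2.28. For the new bonds the calculation has C1-C8 with a bond order of 0.29 and N3-C7 with a bond order of 0.26. Counted as progress, C1-C8 has made 29% of its change in bond order, and N3-C7 has made 24% of its change in bond order. On average the two forming bonds stand at 26% of their change in bond order. The blind forecast that the transition state would be early holds: the transition state is early.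

I look at the orbitals of the partners next. Partner A has the HOMO of partner A at -5.6 eV at B3LYP-D3(BJ)/def2-SVP and the LUMO of partner A at -1.7 eV at B3LYP-D3(BJ)/def2-SVP. Partner B has the HOMO of partner B at -7.8 eV at B3LYP-D3(BJ)/def2-SVP and the LUMO of partner B at 0.2 eV at B3LYP-D3(BJ)/def2-SVP. Between the partners, the gap from the HOMO of partner B to the LUMO of partner A at B3LYP-D3(BJ)/def2-SVP, 6.1 eV, is larger than the gap from the HOMO of partner A to the LUMO of partner B at B3LYP-D3(BJ)/def2-SVP, 5.8 eV. And the charge? Partner A has given up 0.11 e of charge at the transition state, and partner B has taken up 0.11 e of charge at the transition state.

The energies come last. The level is ωB97M-V/def2-TZVP//B3LYP-D3(BJ)/def2-SVP in the gas phase and the energies are given in electronic energy, unless something else is named; a barrier is counted from the complex of the two partners. The step has a reaction energy in electronic energy between the minima at the two ends of the path at ωB97M-V/def2-TZVP//B3LYP-D3(BJ)/def2-SVP in the gas phase that comes to -48.5 kcal/mol. For the climb itself the calculation gives a barrier of 21.2 kcal/mol in electronic energy above the complex of the two partners at ωB97M-V/def2-TZVP//B3LYP-D3(BJ)/def2-SVP in the gas phase. The blind forecast of 17.0 kcal/mol for the barrier in electronic energy above the complex of the two partners at ωB97M-V/def2-TZVP//B3LYP-D3(BJ)/def2-SVP in the gas phase lies 4.2 kcal/mol under the calculated value.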